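Both reactants, `O=c1onc(-c2ccco2)o1` with its 2-furyl group and `O=c1onc(-c2ccccn2)o1` with its 2-pyridyl group, carry a five-membered ring holding two oxygens, a nitrogen and two carbons. With labels, the 2-furyl reactant is `O=[c:2]1[o:9][n:1][c:6](-[c:4]2ccco2)[o:5]1`: C6 carries the heteroaryl ring through C4 and is bonded to N1 and O5, N1 is bonded to O9, and C2, which bears the carbonyl oxygen, stands between O9 and O5. The reactions as drawn are `O=[c:2]1[o:9][n:1][c:6](-[c:4]2ccco2)[o:5]1>>O=[C:2]=[O:9].c1co[c:4]([N:1]=[C:6]=[O:5])c1` and `O=[c:2]1[o:9][n:1][c:6](-[c:4]2ccccn2)[o:5]1>>O=[C:2]=[O:9].c1cc[c:4]([N:1]=[C:6]=[O:5])nc1`. In each, C4-N1 forms, and C4-C6, N1-O9 and C2-O5 break. C2 and O9 leave as carbon dioxide, and N1, C6 and O5 end up as an isocyanate group on the heteroaryl ring.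

The group on C6 is the one thing that differs between the two. Its attachment atom C4 is itself an atom at which one bond forms and another breaks. The ring atom next to C4 is an oxygen in the 2-furyl member and a nitrogen in the 2-pyridyl member.

From these structures the forecaster reasoned that N1 would turn electron-deficient as it parted from O9. It reasoned that C4 would have to supply electron density to N1 during the shift from C6. The barrier should then depend on how electron-rich the migrating carbon and its ring would be. A furan ring should push density into C4, and a pyridine ring should draw density from it. The forecaster concluded that the 2-furyl member would have the lower barrier. The forecaster assumed that the ring opening and the loss of carbon dioxide would be alike in both members and would limit the gap.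

The level is ωB97M-V/def2-TZVP//B3LYP-D3(BJ)/def2-SVP in the gas phase and the energies are given in electronic energy, unless something else is named; a barrier is counted from the reactant at its lowest located minimum. On the ranking of the two members, the blind forecast that the 2-furyl member would have the lower barrier holds: the barrier in electronic energy above the reactant at its lowest located minimum at ωB97M-V/def2-TZVP//B3LYP-D3(BJ)/def2-SVP in the gas phase for the 2-pyridyl member, 44.8 kcal/mol, is higher than that for the 2-furyl member, 43.6 kcal/mol. The blind forecast of 3.0 kcal/mol for the gap by which the 2-furyl member would lie below the other, both barriers taken in electronic energy above the reactant at its lowest located minimum at ωB97M-V/def2-TZVP//B3LYP-D3(BJ)/def2-SVP in the gas phase, came out 1.8 kcal/mol too large, which counts as a hit. In the calculation, the barrier in electronic energy above the reactant at its lowest located minimum at ωB97M-V/def2-TZVP//B3LYP-D3(BJ)/def2-SVP in the gas phase of the 2-furyl member lies 1.2 kcal/mol below that of the 2-pyridyl member.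

The discussion now moves to the two transition states and to the bonds at C4. By bond order is meant the Wiberg bond order in the IAO basis, by charge the IAO charge, at B3LYP-D3(BJ)/def2-SVP. C4-N1 is the forming bond on the atom that carries the change. For this bond in the computed structures, C4-N1 at the transition state of the 2-furyl member, 2.09 Å, is shorter than that bond at the transition state of the 2-pyridyl member, 2.17 Å. For the bond that C4 gives up, C4-C6 at the transition state of the 2-pyridyl member, 1.55 Å, is longer than that bond at the transition state of the 2-furyl member, 1.49 Å. At the transition state of the 2-furyl member, C4-C6 and C4-N1 are about equally far along.

The ring bonds come into view next. For the ring bond to O5, C2-O5 at the transition state of the 2-furyl member, 2.02 Å, is shorter than that bond at the transition state of the 2-pyridyl member, 2.12 Å. Elsewhere in the ring, the two members are about the same in the N1-O9 distance, the charge on C6, the charge on N1, the charge on O9, the charge on C2 and the charge on O5, all at the transition state.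

Within each member, the ring bonds can now be set against the bonds at C4. At the transition state of the 2-furyl member, N1-O9 is further along than C4-N1, and at the transition state of the 2-furyl member, C4-N1 is less advanced than C2-O5. The bond to C6 gives a second reference: at the transition state of the 2-furyl member, N1-O9 is further along than C4-C6, and at the transition state of the 2-furyl member, C4-C6 is less advanced than C2-O5. The 2-pyridyl member is taken in the same way. N1-O9 is further along than C4-N1 at the transition state of the 2-pyridyl member, and at the transition state of the 2-pyridyl member, C4-N1 is less advanced than C2-O5. Again with the bond to C6 as reference, at the transition state of the 2-pyridyl member, C4-C6 is less advanced than N1-O9, and at the transition state of the 2-pyridyl member, C2-O5 is further along than C4-C6.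

Placed along the path, the transition state is central in both members. On C4 itself, the charge on C4 at the transition state of the 2-pyridyl member, 0.13 e, is more negative than that at the transition state of the 2-furyl member, 0.16 e. Where the step ends, the reaction energy in electronic energy between the separate, relaxed molecules of the two sides at ωB97M-V/def2-TZVP//B3LYP-D3(BJ)/def2-SVP in the gas phase for the 2-furyl member, -40.2 kcal/mol, is higher than that for the 2-pyridyl member, -44.5 kcal/mol. For comparison, the barrier in electronic energy above the reactant at its lowest located minimum at B3LYP-D3(BJ)/def2-SVP in the gas phase for the 2-furyl member, 40.3 kcal/mol, is lower than that for the 2-pyridyl member, 41.5 kcal/mol.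

Does the C4-N1 distance at the transition state go along with the barrier in this pair?

In this pair the lower barrier in electronic energy above the reactant at its lowest located minimum at ωB97M-V/def2-TZVP//B3LYP-D3(BJ)/def2-SVP in the gas phase goes with the shorter C4-N1 distance at the transition state.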